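In `[CH3:8][OH:4].CC(C)(Cl)[CH:9]=[O:7]>>[CH2:8]=[O:4].CC(C)(Cl)[CH2:9][OH:7]`, C8 carries a hydroxyl group made of O4 and H4, and H8 is one of the three hydrogens on C8. In the other molecule, C9 is a carbonyl carbon, double-bonded to O7. It holds one hydrogen, and its neighbouring carbon bears a chlorine and two methyl groups. On the right of the arrow, C8 and O4 are joined by a double bond and O4 has lost its hydrogen. C9 now holds the former H8, and O7 holds the former H4, so the carbon bearing the chlorine stands next to a carbon with two hydrogens and a hydroxyl group.

As drawn, from left to right, this step is an uncatalysed transfer of two hydrogens from an alcohol to a carbonyl group.

Reading the labels across the arrow, H8 passes from C8 to C9, and H4 passes from O4 to O7. H8-C9 and H4-O7 form; H8-C8 and O4-H4 break. In the drawing, C8-O4 rises to a double bond and C9-O7 drops to a single bond. No bond at the carbon bearing the chlorine changes as drawn.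

Energy and bond order are the two measures to carry along the path. The level is B3LYP-D3(BJ)/def2-SVP in the gas phase, the energies are given in electronic energy and a barrier is counted from the complex of the two partners, unless something else is named. Throughout, the bond orders are of Wiberg's kind, in the IAO basis.

The atoms to watch are H8, between C8 and C9, and H4, between O4 and O7. 24% of the way along the stretch of the path in which the bonds change, the electronic energy at B3LYP-D3(BJ)/def2-SVP in the gas phase lies 17.0 kcal/mol above the complex of the two partners; H8-C9 measures 1.70 Å (bond order 0.11), H4-O7 measures 1.51 Å (0.14), H8-C8 measures 1.12 Å (0.83), O4-H4 measures 0.98 Å (0.73).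

Where does the transition state lie? The transition state is reached at 49% of the stretch of the path in which the bonds change.

How high does the energy stand at this transition state? The calculation finds a 30.2 kcal/mol barrier above the complex of the two partners, in electronic energy at B3LYP-D3(BJ)/def2-SVP in the gas phase, and beside it a 34.0 kcal/mol barrier above the complex of the two partners, in electronic energy at ωB97M-V/def2-TZVP//B3LYP-D3(BJ)/def2-SVP in the gas phase.

How far have the four bonds H8-C9, H4-O7, H8-C8 and O4-H4 gone at the transition state? At the transition state the four forming and breaking bonds stand, on average, at 50% of their change in bond order; under 40% counts as early and over 60% as late, so it is central; the per cent of the stretch measures something else, the place on the way.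

What do H8 and H4 show beyond the transition state? 51% of the way along the stretch of the path in which the bonds change, the electronic energy at B3LYP-D3(BJ)/def2-SVP in the gas phase lies 30.0 kcal/mol above the complex of the two partners; H8-C9 measures 1.30 Å (bond order 0.52), H4-O7 measures 1.16 Å (0.47), H8-C8 measures 1.38 Å (0.41), O4-H4 measures 1.22 Å (0.40). At 51% of that stretch the path is not yet at its end: the energy there lies 24.9 kcal/mol above the minimum at the product end of the path. The step has a reaction energy that comes to 5.1 kcal/mol between the minima at the two ends of the path, in electronic energy at B3LYP-D3(BJ)/def2-SVP in the gas phase.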